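`Brc1ccc([C:10]2=[CH:9][C@H:5]3[CH:6]=[CH:1][C@@H:11]2[CH2:8][CH2:2]3)cc1`

Student: When this molecule gives up its saturated bridge, what exactly changes at each atom, and what does the calculation say about the step?

Tutor: Next to the reacting atom C11, the drawing has a para-bromophenyl group, carried on C10: `Brc1ccc([C:10]2=[CH:9][C@H:5]3[CH:6]=[CH:1][C@@H:11]2[CH2:8][CH2:2]3)cc1>>Brc1ccc(-[c:10]2[cH:9][cH:5][cH:6][cH:1][cH:11]2)cc1.[CH2:8]=[CH2:2]`. The step drawn here, read from left to right, is a retro-Diels-Alder loss of an alkene from a bicyclooctadiene to an arene. On the left stands one molecule, a bicyclic frame of eight carbons with that aryl group as its one substituent. Its bridgeheads, C5 and C11, each carry one hydrogen, and three bridges of two carbons run between them. C9 and C10 form one bridge, joined by a double bond, with a hydrogen on C9 and the aryl group on C10. C6 and C1 form the second bridge, also joined by a double bond, and each carries one hydrogen. C2 and C8 form the third, two methylene carbons joined by a single bond. On the right stand two molecules: a bromobiphenyl, with two six-membered rings joined by a single bond, and ethene. C5-C2 breaks and C11-C8 breaks. No bond on the right joins a pair of atoms that were unbonded on the left. C8-C2 rises to a double bond, and this pair of carbons makes up the ethene. C5, C9, C10, C11, C1 and C6 make up the new benzene ring. In that ring, C5-C9, C5-C6, C10-C11 and C11-C1, drawn single on the left, gain double-bond character. C9-C10 and C1-C6, drawn double on the left, become ring bonds of the arene.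

The energies are electronic, in the gas phase; the geometries come from B3LYP-D3(BJ)/def2-SVP and stay the same at both levels; each reaction energy is taken between the separate, relaxed molecules of the two sides. The reaction energy of this step is -1.8 kcal/mol at B3LYP-D3(BJ)/def2-SVP, 1.5 kcal/mol at ωB97M-V/def2-TZVP: a shift of +3.3 kcal/mol; the reaction energy's sign turns between the two levels. Among the 149 steps counted for this class, the median shift is +3.6 kcal/mol and eight of ten fall between +2.4 kcal/mol and +5.3 kcal/mol; among those counted, this step lies inside that span. As to a further step of the class, add 3.6 kcal/mol to the value at B3LYP-D3(BJ)/def2-SVP, and the result estimates that step's reaction energy at ωB97M-V/def2-TZVP, with a margin of 1.7 kcal/mol, that span's farthest reach from its median; such a margin covers the move from one level to the other and says nothing of the error left at the second. For this step the rule yields -1.8 kcal/mol plus 3.6 kcal/mol, that is 1.8 kcal/mol; at ωB97M-V/def2-TZVP the calculation gives 1.5 kcal/mol, 0.3 kcal/mol away, inside the margin.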